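The reactant `C=[C:5]([CH:3]=O)[CH:2]=[C:9](C)C` carries a formyl group, with C3 as its carbon, on C5. C5 also bears a terminal methylene group through a double bond and is joined to C2, which is in turn doubly bonded to C9, the carbon that holds two methyl groups. In the product `C=[C:5]=[CH:2][C:9](C)(C)[CH:3]=O` the formyl carbon stands on C9, which now has four carbon neighbours, and C5 sits in the middle of two cumulated double bonds. Read off the drawings, C9-C3 forms and C5-C3 breaks, C5-C2 rises to a double bond, and C9-C2 drops to a single bond. The reacting atoms C3, C5, C2 and C9 make up a ring of four atoms at the transition state.

What would one expect from the structures alone? The forecaster reasoned that a formyl carbon shifting between the ends of a three-carbon unit should have no easy route in which both bonds change at once, and it expected a costly transition state for that reason. The forecaster thought the two methyl groups on C9 would resist the arrival of C3. It reasoned that the conjugation of the reactant would be given up on the way to the cumulated product, so the product should lie above the reactant and the transition state should come late. The forecaster argued that the formyl group would support some negative character on C3 as it departs (probably a mistake, since C3 is the carbonyl carbon itself, where negative charge is poorly stabilised), so that C5-C3 should stretch before C9-C3 makes progress. It still expected one saddle point and no intermediate, so that the path would run in one stage.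

Two conventions are needed for what follows: bond orders are Wiberg bond orders in the IAO basis, and barriers are counted from the minimum at the reactant end of the path; unless something else is named they are given in electronic energy, in the gas phase, at B3LYP-D3(BJ)/def2-SVP.

The place to begin is the reactant end, where the thing to look at is the distance from C3 to each of its two partners: at 1% of the stretch of the path in which the bonds change the electronic energy at B3LYP-D3(BJ)/def2-SVP in the gas phase is 19.8 kcal/mol above the minimum at the reactant end of the path, with C9-C3 at 2.68 Å (bond order 0.05), C5-C3 at 1.51 Å (0.95). What remains is to look at the same two contacts at the product end, and there at 98% of that stretch the energy is 32.5 kcal/mol, with C9-C3 at 1.60 Å (bond order 0.90), C5-C3 at 2.43 Å (0.07).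

Between these two points lies the summit. The saddle point stands for a 75.8 kcal/mol barrier in electronic energy above the minimum at the reactant end of the path at B3LYP-D3(BJ)/def2-SVP in the gas phase, and a single-point energy on the same geometry yields a 77.8 kcal/mol barrier in electronic energy above the minimum at the reactant end of the path at ωB97M-V/def2-TZVP//B3LYP-D3(BJ)/def2-SVP in the gas phase. On the height of the climb, the blind forecast of 50.0 kcal/mol for the barrier in electronic energy above the minimum at the reactant end of the path at B3LYP-D3(BJ)/def2-SVP in the gas phase came out 25.8 kcal/mol too low.

Where on the path is that summit found? The calculation shows that the transition state lies at 61% of the stretch of the path in which the bonds change. The blind forecast that the transition state would be late does not hold: judged by how far the bond changes have come, the transition state is central.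

How do the two bonds to C3 share the stretch? In the computed bond orders, C5-C3 is half changed at 58% of the stretch of the path in which the bonds change, and C9-C3 is half changed at 62% of that stretch. As to the sequence, the blind forecast that C5-C3 would change before C9-C3 along the path stays open: the calculation does not settle it.

The last question concerns the form of the path as a whole: the forecast that the path would run in one stage holds: the path has a single stage.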